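Which bonds change in `CCc1cc[c:8]([O:7]/[C:5](C(F)(F)F)=[N:1]/C)cc1>>CCc1cc[c:8]([N:1](C)[C:5](C(F)(F)F)=[O:7])cc1`, and what do I allow for when the barrier of a step like this one is computed at two levels of theory?

C8-N1 has to be made and C8-O7 has to be broken. As drawn, from left to right, this step is a Chapman rearrangement. Take the reactant, an imidate, piece by piece. A benzene ring carries an ethyl group on one carbon, and the carbon para to that one is C8, which bears the oxygen O7. O7 links C8 to C5, and C5 bears O7, a trifluoromethyl group and a double bond to N1. N1 carries a methyl group, and the drawing places this methyl group trans to O7 across the C5-N1 double bond. The reacting atoms therefore make an open chain, C8, O7, C5, N1, with O7 and C5 standing between the two ends that have to be joined. In the reactant N1 has no bond to the ring. No bond changes at the ethyl group, at the methyl group or at the trifluoromethyl group.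

C8-O7 breaks and C8-N1 forms. In the same step, O7-C5 rises to a double bond and C5-N1 drops to a single bond. The product, `CCc1cc[c:8]([N:1](C)[C:5](=[O:7])C(F)(F)F)cc1`, is a tertiary amide, and what is new in it is the bond from the ring to nitrogen and the carbonyl group at C5. N1 now bears the ring, the methyl group and C5, and O7 is bonded to C5 alone.

On geometries from B3LYP-D3(BJ)/def2-SVP throughout: electronic energies in the gas phase, with barriers from the reactant at its lowest located minimum. 44.2 kcal/mol at B3LYP-D3(BJ)/def2-SVP, 42.4 kcal/mol at B3LYP-D3(BJ)/def2-TZVP: this step's barrier moves by -1.8 kcal/mol between the two. Its class, 117 steps computed alike, has a median of -0.5 kcal/mol for that change, with eight of ten from -1.8 kcal/mol to +0.1 kcal/mol: this step lies at the lower edge of that span. The class's median move, -0.5 kcal/mol, is small: what counts on a next step of this class computed alike is the allowance: the barrier at B3LYP-D3(BJ)/def2-SVP with the median added came within 1.3 kcal/mol of the barrier at B3LYP-D3(BJ)/def2-TZVP in eight of ten or more of these steps. This step's own sum, 43.7 kcal/mol, misses its barrier at B3LYP-D3(BJ)/def2-TZVP by 1.3 kcal/mol: within the allowance; with nothing added the two barriers lie 1.8 kcal/mol apart; this step is itself among the 117 steps counted.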